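In `Clc1ccc(/[CH:8]=[CH:9]/[CH2:4][O:7][CH:3]=[CH2:1])cc1` the reacting atoms form one open chain. C8 bears the chlorophenyl ring and is joined by a double bond to C9. C9 is linked to the methylene carbon C4, and C4 to the ether oxygen O7. On the other side of O7 stands a vinyl group, C3 and the terminal methylene C1. The chlorine sits on the ring opposite the chain, away from every reacting atom.

The product `Clc1ccc([C@@H:8]([CH2:1][CH:3]=[O:7])[CH:9]=[CH2:4])cc1` tells which bonds must change. C1-C8 forms, and O7-C4 breaks. C3-O7 rises to a double bond, which gives the aldehyde, and C4-C9 rises to a double bond, which gives a new terminal vinyl group. C1-C3 drops to a single bond, and C9-C8 drops to a single bond. C8 ends up as a stereocentre that carries the aryl ring, the vinyl group and the chain to the aldehyde.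

At the saddle point the reacting atoms form a ring of six atoms, in a boat shape. The saddle point and the minima on both sides were optimised at B3LYP-D3(BJ)/def2-SVP in the gas phase; all other levels discussed are single points on those structures.

Two questions are open. How high is the barrier of this step at each level? What does each level give for the energy of the reaction?

As a convention, energies are given in electronic energy at B3LYP-D3(BJ)/def2-SVP in the gas phase, unless something else is named, and a barrier is counted from the reactant at its lowest located minimum. On the barrier, with the saddle point and the minima on both sides kept as optimised at B3LYP-D3(BJ)/def2-SVP, the barrier in electronic energy above the reactant at its lowest located minimum in the gas phase comes to 31.3 kcal/mol at B3LYP-D3(BJ)/def2-SVP, 38.6 kcal/mol at M06-2X/6-311+G(d,p), 40.2 kcal/mol at M06-2X/6-31G(d), 39.9 kcal/mol at M06-2X/def2-TZVP, 33.5 kcal/mol at PBE0-D3(BJ)/def2-TZVP and 37.9 kcal/mol at ωB97M-V/def2-TZVP.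

The reaction energies are taken in the same order of levels. The geometry's own level yields a -12.0 kcal/mol reaction energy in electronic energy between the separate, relaxed molecules of the two sides at B3LYP-D3(BJ)/def2-SVP in the gas phase. Next come a -13.3 kcal/mol reaction energy in electronic energy between the separate, relaxed molecules of the two sides at M06-2X/6-311+G(d,p)//B3LYP-D3(BJ)/def2-SVP in the gas phase, a -12.7 kcal/mol reaction energy in electronic energy between the separate, relaxed molecules of the two sides at M06-2X/6-31G(d)//B3LYP-D3(BJ)/def2-SVP in the gas phase and a -11.0 kcal/mol reaction energy in electronic energy between the separate, relaxed molecules of the two sides at M06-2X/def2-TZVP//B3LYP-D3(BJ)/def2-SVP in the gas phase. The remaining two levels give a -12.4 kcal/mol reaction energy in electronic energy between the separate, relaxed molecules of the two sides at PBE0-D3(BJ)/def2-TZVP//B3LYP-D3(BJ)/def2-SVP in the gas phase and a -14.3 kcal/mol reaction energy in electronic energy between the separate, relaxed molecules of the two sides at ωB97M-V/def2-TZVP//B3LYP-D3(BJ)/def2-SVP in the gas phase.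

What remains is the shift of the barrier against the geometry's own level. Going from B3LYP-D3(BJ)/def2-SVP to M06-2X/6-311+G(d,p)//B3LYP-D3(BJ)/def2-SVP, in electronic energy in the gas phase, raises the barrier, counted from the reactant at its lowest located minimum, by 7.3 kcal/mol. Going from B3LYP-D3(BJ)/def2-SVP to M06-2X/6-31G(d)//B3LYP-D3(BJ)/def2-SVP, in electronic energy in the gas phase, raises the barrier, counted from the reactant at its lowest located minimum, by 8.8 kcal/mol. Going from B3LYP-D3(BJ)/def2-SVP to M06-2X/def2-TZVP//B3LYP-D3(BJ)/def2-SVP, in electronic energy in the gas phase, raises the barrier, counted from the reactant at its lowest located minimum, by 8.5 kcal/mol. Going from B3LYP-D3(BJ)/def2-SVP to PBE0-D3(BJ)/def2-TZVP//B3LYP-D3(BJ)/def2-SVP, in electronic energy in the gas phase, raises the barrier, counted from the reactant at its lowest located minimum, by 2.1 kcal/mol. Going from B3LYP-D3(BJ)/def2-SVP to ωB97M-V/def2-TZVP//B3LYP-D3(BJ)/def2-SVP, in electronic energy in the gas phase, raises the barrier, counted from the reactant at its lowest located minimum, by 6.6 kcal/mol.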